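The question is which bonds have to be made and broken in `COC(OC)[C:3](=[C:5]=[O:1])[C:2](C)=[O:6].C[C:8]#[CH:10]>>COC(OC)[c:3]1[c:5](=[O:1])[cH:10][c:8](C)[o:6][c:2]1C`, and what sits at the reacting atoms.

As drawn, from left to right, this step is a [4+2] cycloaddition of an alpha-oxoketene with an alkyne to a 4H-pyran-4-one.

Two bonds form, O6-C8 and C5-C10, and no pair of bonded atoms comes apart. The left side holds two molecules. In the alpha-oxoketene, C3 has three neighbours: the ketene carbon C5, doubly bonded to both C3 and O1; the acetyl carbon C2, which carries a methyl group and the carbonyl oxygen O6; and the carbon of a dimethoxymethyl group, which carries one hydrogen and two methoxy groups. The alkyne is propyne: C8 carries a methyl group, C10 carries a hydrogen, and a triple bond joins the two. The right side holds one molecule, a six-membered ring of C3, C5, C10, C8, O6 and C2, with O6 as its one ring oxygen and O1 on C5 as a carbonyl oxygen. In this ring, C3-C5 drops to a single bond, O6-C2 drops to a single bond, C2-C3 rises to a double bond, and C8-C10 drops to a double bond.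

Reaction energies are differences between the separate, relaxed molecules of the two sides; the energies are electronic, in the gas phase; the geometries come from B3LYP-D3(BJ)/def2-SVP and stay the same at both levels.

From B3LYP-D3(BJ)/def2-SVP to ωB97M-V/def2-TZVP this step's reaction energy goes from -65.2 kcal/mol to -59.5 kcal/mol: the reaction energy shifts by +5.7 kcal/mol.

Over 277 counted steps of this class, the same change of level shifts the reaction energy by +6.0 kcal/mol in the median, by +4.5 kcal/mol to +7.2 kcal/mol in eight of ten; this step, one of those counted, lies inside that span.

On a further step of the class, the reaction energy at ωB97M-V/def2-TZVP is estimated as the one at B3LYP-D3(BJ)/def2-SVP plus 6.0 kcal/mol, give or take 1.5 kcal/mol (how far that span reaches from its median); it is the shift's spread that the margin measures: how near either level comes to the true value is another matter.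

Worked on this step, -65.2 kcal/mol plus 6.0 kcal/mol makes -59.2 kcal/mol; the calculation at ωB97M-V/def2-TZVP has -59.5 kcal/mol; the two values lie 0.3 kcal/mol apart, inside the margin.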